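Look at the groups on the reacting atoms in `CC(=O)/[CH:1]=[S+:5]/[O-:6].C[C:9](C)=[CH:4]CC#N>>CC(=O)[C@H:1]1[S:5][O:6][C:9](C)(C)[C@@H:4]1CC#N`. Start with C1: it carries one hydrogen and a carbonyl group with a methyl group behind it, and it is double-bonded to S5. S5 has a formal positive charge and O6, bonded to it, a formal negative charge. Now the alkene. C9 bears two methyl groups, and C4 bears one hydrogen and a cyanomethyl group, which ends in the cyano group.

What has to change between the two sides? Two bonds form. C1-C4 joins the carbon with the carbonyl group to the carbon with the cyanomethyl group, and O6-C9 joins the oxygen to the carbon with the two methyl groups. C1-S5 drops to a single bond, and C4-C9 drops to a single bond. The product, as drawn, has a ring of five atoms: C1, S5, O6, C9 and C4.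

As drawn, from left to right, this step is a 1,3-dipolar cycloaddition of a sulfine (a thiocarbonyl oxide) to an alkene. This sulfine has two forms, and this step starts from the one with the larger group on carbon across from the oxygen; its barrier and reaction energy count from that form alone.

Where does the saddle point come from? The saddle point and the minima on both sides were optimised at B3LYP-D3(BJ)/def2-SVP in the gas phase, and every other level here is a single point on those structures. At the saddle point the reacting atoms form a ring of five atoms, and its shape is exo, with the carbonyl group on C1 s-trans to the C1-S5 bond. So you have two open questions. How high is the barrier? And how far does that number differ from level to level?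

One convention before any energy: the level is B3LYP-D3(BJ)/def2-SVP in the gas phase, the energies are given in electronic energy and a barrier is counted from the separated molecules, unless something else is named. The optimisation itself leads you to a barrier that comes to 4.3 kcal/mol in electronic energy above the separated molecules at B3LYP-D3(BJ)/def2-SVP in the gas phase. Leave out the dispersion term, keep the basis set, and you arrive at a barrier that comes to 16.3 kcal/mol in electronic energy above the separated molecules at B3LYP/def2-SVP//B3LYP-D3(BJ)/def2-SVP in the gas phase. Next, with another functional and another basis set, stands a barrier that comes to 8.7 kcal/mol in electronic energy above the separated molecules at M06-2X/6-311+G(d,p)//B3LYP-D3(BJ)/def2-SVP in the gas phase. A third functional, on a third basis set, brings a barrier that comes to 11.6 kcal/mol in electronic energy above the separated molecules at PBE0-D3(BJ)/def2-TZVP//B3LYP-D3(BJ)/def2-SVP in the gas phase.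

And the far end of the path? Take the levels in the same order. The optimisation level yields a -47.2 kcal/mol reaction energy in electronic energy between the separate, relaxed molecules of the two sides at B3LYP-D3(BJ)/def2-SVP in the gas phase. Beside it you can set a -35.7 kcal/mol reaction energy in electronic energy between the separate, relaxed molecules of the two sides at B3LYP/def2-SVP//B3LYP-D3(BJ)/def2-SVP in the gas phase. Then comes a -52.5 kcal/mol reaction energy in electronic energy between the separate, relaxed molecules of the two sides at M06-2X/6-311+G(d,p)//B3LYP-D3(BJ)/def2-SVP in the gas phase. The last entry is a -38.6 kcal/mol reaction energy in electronic energy between the separate, relaxed molecules of the two sides at PBE0-D3(BJ)/def2-TZVP//B3LYP-D3(BJ)/def2-SVP in the gas phase.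

How far apart do the barriers stand? Begin with the dispersion term: at B3LYP-D3(BJ)/def2-SVP, in electronic energy, the D3(BJ) dispersion term lowers the barrier, counted from the separated molecules, by 12.0 kcal/mol. Now the second functional: set against B3LYP-D3(BJ)/def2-SVP, M06-2X/6-311+G(d,p)//B3LYP-D3(BJ)/def2-SVP raises the barrier, counted from the separated molecules, by 4.4 kcal/mol; both barriers are in electronic energy in the gas phase. And for the third, set against B3LYP-D3(BJ)/def2-SVP, PBE0-D3(BJ)/def2-TZVP//B3LYP-D3(BJ)/def2-SVP raises the barrier, counted from the separated molecules, by 7.3 kcal/mol; both barriers are in electronic energy in the gas phase. Outside that comparison, ωB97M-V/def2-TZVP, which benchmarks usually find more accurate, gives this step a barrier of 15.3 kcal/mol and a reaction energy of -40.8 kcal/mol on the same geometries.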